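`O=[C:2]([CH:8]=[N+:4]=[N-:7])[CH2:5]c1ccccn1`

The bonds C5-C8, C5-C2 and C8-N4 are the ones to be made and broken in `O=[C:2]([CH:8]=[N+:4]=[N-:7])[CH2:5]c1ccccn1>>[N:7]#[N:4].O=[C:2]=[CH:8][CH2:5]c1ccccn1`: what does each of them do, and what barrier does the step have? The step drawn here, read from left to right, is a Wolff rearrangement.

The reactant is a diazo ketone. Its carbonyl carbon C2 bears the oxygen and two carbon neighbours, C8 and C5. C8 carries one hydrogen and is joined to N4, the inner nitrogen of the diazo group, with N7 as the terminal nitrogen. As drawn, N4 has the formal positive charge and N7 the formal negative charge. C5 is a methylene carbon that links C2 to a pyridine ring, at the ring carbon next to the ring nitrogen. This six-membered ring has no bond that changes. The reacting atoms are five in number: C2, C5, C8, N4 and N7.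

C8-N4 breaks, and this releases N4 and N7 as dinitrogen, a neutral molecule in which N4-N7 is a triple bond. C5-C2 breaks and C5-C8 forms, so C5, with its pyridine ring, changes its partner from C2 to C8. C2-C8 rises to a double bond. The second product is a ketene: C2 now bears the oxygen and C8, each through a double bond, and C8 bears its hydrogen and C5.

Barriers from the reactant at its lowest located minimum, in electronic energy, in the gas phase, on geometries optimised at B3LYP-D3(BJ)/def2-SVP. At B3LYP/def2-SVP this step's barrier is 43.8 kcal/mol, at B3LYP-D3(BJ)/def2-SVP 44.1 kcal/mol: a move by +0.3 kcal/mol. The class's own record, 101 steps computed alike: a median move of 0.0 kcal/mol, eight of ten from -0.7 kcal/mol to +0.8 kcal/mol: this step lies inside that span. A small median move, 0.0 kcal/mol: what counts on a next step of this class computed alike is the allowance, 0.8 kcal/mol around the barrier at B3LYP/def2-SVP with the median added: it held in eight of ten or more of these steps. For this step the sum is 43.8 kcal/mol and the barrier at B3LYP-D3(BJ)/def2-SVP 44.1 kcal/mol: 0.3 kcal/mol apart, within the allowance; without the median added the miss is 0.3 kcal/mol; this step is one of the 101 steps counted. With the geometries unchanged, a better level, ωB97M-V/def2-TZVP, gives this step a barrier of 33.7 kcal/mol.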